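`CC(C)/[CH:2]=[S+:3]/[O-:8].c1coc(C[C:1]#[CH:9])n1>>CC(C)[C@H:2]1[S:3][O:8][CH:9]=[C:1]1Cc1ncco1`

`CC(C)/[CH:2]=[S+:3]/[O-:8].COC(=O)CC[C:1]#[CH:9]>>COC(=O)CC[C:1]1=[CH:9][O:8][S:3][C@@H:2]1C(C)C`

The two reactions shown share their class: either one, taken from left to right as drawn, is a 1,3-dipolar cycloaddition of a sulfine (a thiocarbonyl oxide) to an alkyne.

The oxazol-2-yl member and the (methoxycarbonyl)methyl member have the same sulfine on the left-hand side: C2 carries an isopropyl group and a hydrogen and is double-bonded to S3, which bears a positive formal charge and is bonded to O8, which bears a negative one. The second molecule on that side is, in each member, a terminal alkyne, whose C9 carries hydrogen and whose C1 carries a methylene group. The right-hand side of each member is one molecule, a five-membered ring of C2, S3, O8, C9 and C1. Two new bonds stand there, C2-C1 and O8-C9. C2-S3 drops to a single bond, and C1-C9, triple on the left, is a double bond on the right. The formal charges on S3 and O8 are gone. No bond between two atoms is lost altogether. The changed group is the one on that methylene carbon: an oxazol-2-yl ring, bonded through its carbon between nitrogen and oxygen, in the oxazol-2-yl member, and a (methoxycarbonyl)methyl group in the (methoxycarbonyl)methyl member. On both sides of each reaction the methylene carbon stands between this group and C1.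

A reaction energy is, for both members, the difference between the separate, relaxed molecules of the two sides, left-hand side subtracted from right-hand side; the structures of reactants and products were optimised once, in the gas phase, and both media use them; only the medium changes; the reaction energies stay electronic and at B3LYP-D3(BJ)/def2-SVP; two reaction energies within 1.0 kcal/mol of each other are too close to call; otherwise the more negative one is named as the lower.

Taken in the gas phase, the reaction energy is -68.9 kcal/mol in the oxazol-2-yl member's case and -66.8 kcal/mol in the (methoxycarbonyl)methyl member's; the two differ by 2.1 kcal/mol, with the oxazol-2-yl member the lower.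

In a conductor-like polarizable continuum model of toluene the reaction energy of the oxazol-2-yl member is -66.0 kcal/mol and that of the (methoxycarbonyl)methyl member -64.0 kcal/mol, so that the oxazol-2-yl member lies 2.0 kcal/mol lower.

The difference, the (methoxycarbonyl)methyl member's reaction energy less the oxazol-2-yl member's, is itself a reaction energy: that of a formal exchange, the (methoxycarbonyl)methyl member's reaction run forwards and the oxazol-2-yl member's run backwards.

As the medium changes, the oxazol-2-yl member's reaction energy shifts by +2.9 kcal/mol, the (methoxycarbonyl)methyl member's by +2.8 kcal/mol; that takes the difference from +2.1 kcal/mol to +2.0 kcal/mol: a change of 0.1 kcal/mol.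

For 566 pairs from 461 reactions of the class, a pair's difference changes by a median of 0.3 kcal/mol, against 2.5 kcal/mol for a reaction energy alone, both as sizes; in eight pairs out of ten the change is 0.5 kcal/mol or less; 435 pairs can be ranked in the gas phase, and in the conductor-like model of toluene the ranking is unchanged in 422, reversed in none and lost, as too close, in 13; this pair was itself counted.

If a further pair from the class is to be judged, estimate the difference in the conductor-like model of toluene by the one in the gas phase; eight times out of ten the two lie within 0.5 kcal/mol; the lower member stays the lower in 422 of 435 pairs that can be ranked; the 0.3 kcal/mol of a difference compares with 2.5 kcal/mol for a reaction energy on its own: at least double; the accuracy of the continuum model is not what these counts test.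

Carried over unchanged, this pair's difference would be off by 0.1 kcal/mol, within the 0.5 kcal/mol allowed; in the gas phase as in the conductor-like model of toluene, the lower reaction energy belongs to the oxazol-2-yl member.

How often such an estimate holds was counted on some computed cases of the class; for further cases it may hold less often.

The def2-SVP basis is too small for the bonds of oxidised sulfur. With the geometries unchanged, a better level, ωB97M-V/def2-TZVP, gives gas-phase reaction energies of -54.7 kcal/mol for the oxazol-2-yl member and -52.6 kcal/mol for the (methoxycarbonyl)methyl member.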